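`CC(C)O[C-:9]([C:5](C)=[CH2:2])[N+:6](C)=[CH2:1]`

The one bond that has to be made is C1-C2, and the step as drawn is `CC(C)O[C-:9]([C:5](C)=[CH2:2])[N+:6](C)=[CH2:1]>>CC(C)O[C:9]1=[C:5](C)[CH2:2][CH2:1][N:6]1C`. No bond breaks outright. Around the new bond, N6-C1 drops to a single bond, C5-C2 drops to a single bond, and C9-C5 rises to a double bond.

Take the left side. C1 is the methylene end on N6, which also carries a methyl group and is drawn with the positive charge. C2 is the methylene end on C5, and C5 carries a methyl group of its own. C9 is bonded to both C5 and N6, bears the isopropoxy group through its oxygen, and is drawn with the negative charge. On the right side neither charge remains: N6 is a neutral nitrogen with three single bonds, and C9 is a neutral alkene carbon. The product holds a five-membered ring with one nitrogen in it. For a synthetic chemist, that is a chain with two opposite charges turned into a ring with none.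

As drawn, from left to right, this step is a 1,5-electrocyclisation of a C-vinyl azomethine ylide.

Three things matter to anyone planning around this step: what the ring closure costs, where on the way that cost peaks, and how much energy has gone by the end. First the footing for the energies and bonds. The setting, unless another is named: electronic energy, B3LYP-D3(BJ)/def2-SVP, the gas phase, with a barrier measured from the minimum at the reactant end of the path. Bond orders are Wiberg bond orders in the IAO basis. The path runs in one stage.

The bond to watch is C1-C2. 25% of the way along the stretch of the path in which the bonds change, the electronic energy at B3LYP-D3(BJ)/def2-SVP in the gas phase lies 4.8 kcal/mol above the minimum at the reactant end of the path; C1-C2 measures 2.56 Å (bond order 0.37).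

Where does the transition state lie? 30% of the stretch of the path in which the bonds change lies before the transition state.

How high is the barrier to closing C1-C2? The calculation finds a barrier of 5.0 kcal/mol at B3LYP-D3(BJ)/def2-SVP in the gas phase, in electronic energy, above the minimum at the reactant end of the path, and beside it a barrier of 4.4 kcal/mol at ωB97M-V/def2-TZVP//B3LYP-D3(BJ)/def2-SVP in the gas phase, in electronic energy, above the minimum at the reactant end of the path.

Is C1-C2 early or late at the transition state? At the transition state the forming bond stands at 28% of its change in bond order; under 40% counts as early and over 60% as late, so it is early; the per cent of the stretch measures something else, the place on the way.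

At what place on the way is C1-C2 half changed? C1-C2 is half changed at 48% of the stretch of the path in which the bonds change.

Again the atoms to look at are C1 and C2. 96% of the way along the stretch of the path in which the bonds change, the electronic energy at B3LYP-D3(BJ)/def2-SVP in the gas phase lies 30.6 kcal/mol below the minimum at the reactant end of the path; C1-C2 measures 1.73 Å (bond order 0.95).

Here, the point at 96% of that stretch is not the path's end: its energy stands 16.0 kcal/mol above the minimum at the product end of the path. The step as a whole has a -46.6 kcal/mol reaction energy at B3LYP-D3(BJ)/def2-SVP in the gas phase, in electronic energy, between the minima at the two ends of the path.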